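The reactant `N[C:8](=O)/[C:7]([O-])=[N:2]\[NH+:4]=[O:6]` is an open chain. C8 is the carbon of a primary amide group: it carries an amino group and a doubly bonded oxygen, and its remaining bond goes to C7. C7 bears an oxygen with a formal negative charge and is drawn with a double bond to N2. N2 is joined to N4, which carries a hydrogen and a formal positive charge and is drawn with a double bond to the terminal oxygen O6. In the product `N[C:8](=O)[O:6][NH:4][N:2]=[C:7]=O` the amide carbon C8 has left C7 and is attached to O6, N4 keeps its hydrogen and is formally neutral, and C7 stands in the middle of a cumulated unit, doubly bonded both to N2 and to its own oxygen. The formal charges of the reactant are gone.

Reading the two drawings against each other, C8-O6 forms and C8-C7 breaks. The group on C8 moves from one end of the chain C7, N2, N4, O6 to the other end. The reacting atoms C8, C7, N2, N4 and O6 form a ring of five atoms at the transition state. In the drawings N4-O6 drops to a single bond.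

Three questions are open. Where on the path does the transition state lie? How far has each of the two bonds at C8 changed there? How high is the barrier?

Two conventions are needed for the path: by bond order is meant the Wiberg bond order in the IAO basis, and what follows is electronic energy at B3LYP-D3(BJ)/def2-SVP in the gas phase wherever nothing else is named, with each barrier counted from the minimum at the reactant end of the path.

The two distances from C8, one to C7 and one to O6, are what there is to look at on the reactant side of the summit. 26% into the stretch of the path in which the bonds change, the electronic energy at B3LYP-D3(BJ)/def2-SVP in the gas phase stands at 27.3 kcal/mol above the minimum at the reactant end of the path; C8-O6 is 2.20 Å long (bond order 0.10), C8-C7 is 1.88 Å long (0.63).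

Next comes the position of the summit itself. In the calculation, the transition state comes at 50% of the stretch of the path in which the bonds change, and judged by how far the bond changes have come, the transition state is central. As for the two bonds at C8, at the transition state, C8-C7 is further along than C8-O6. The course of each bond can also be marked by its midpoint: C8-C7 is half changed at 41% of the stretch of the path in which the bonds change, whereas C8-O6 is half changed at 62% of that stretch. On the number of stages, the path has a single stage.

Beyond the summit the same two distances are to be looked at again, now with attention to what remains between C8 and C7 and to what O6 holds of C8. 75% into the stretch of the path in which the bonds change, the electronic energy at B3LYP-D3(BJ)/def2-SVP in the gas phase stands at 25.1 kcal/mol above the minimum at the reactant end of the path; C8-O6 is 1.76 Å long (bond order 0.64), C8-C7 is 2.42 Å long (0.06).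

The height of the summit remains. The path's own level yields a barrier of 41.0 kcal/mol in electronic energy above the minimum at the reactant end of the path at B3LYP-D3(BJ)/def2-SVP in the gas phase. A single-point energy on the same geometries gives a barrier of 44.3 kcal/mol in electronic energy above the minimum at the reactant end of the path at ωB97M-V/def2-TZVP//B3LYP-D3(BJ)/def2-SVP in the gas phase.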